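The question is which hydrogen leaves along with the nitro group of `C[C:8]([CH3:2])([CH2:10]C1CCCC1)[N+:11](=[O:6])[O-:4]`, a methyl hydrogen or a methylene hydrogen, and how the two paths compare at their transition states.

Both paths begin from this one molecule. C8 carries the nitro group through N11, along with two methyl groups and a methylene group that leads to the ring. On each path C8-N11 breaks, O4 takes up a hydrogen, and a carbon next to C8 gives that hydrogen up. Two bonds break and one forms on each path, and a double bond appears at C8. The small molecule that leaves is `O=NO` on both paths.

The fork lies at the hydrogen. The methyl hydrogen path is drawn as `C[C:8](CC1CCCC1)([CH3:2])[N+:11](=[O:6])[O-:4]>>C[C:8](CC1CCCC1)=[CH2:2].[N:11](=[O:6])[OH:4]`. Here H2-C2 breaks and H2-O4 forms. C2-C8 rises to a double bond. The alkene that remains is `[CH2:2]=[C:8](C)CC1CCCC1`, in which C2 keeps two hydrogens and stands at the end of the chain.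

The methylene hydrogen path is drawn as `C[C:8](C)([CH2:10]C1CCCC1)[N+:11](=[O:6])[O-:4]>>C[C:8](C)=[CH:10]C1CCCC1.[N:11](=[O:6])[OH:4]`. Here H10-C10 breaks and H10-O4 forms. C10-C8 rises to a double bond. The alkene that remains is `C[C:8](C)=[CH:10]C1CCCC1`, in which C10 keeps one hydrogen and the ring, while C8 keeps both methyl groups.

Three questions are open. What does each transition state look like? How high is each barrier? Do the barriers separate the two paths?

Throughout, the bond orders are of Wiberg's kind, in the IAO basis, at B3LYP-D3(BJ)/def2-SVP.

Take the methyl hydrogen path. Its optimised saddle structure has H2-O4 at 1.27 Å and H2-C2 at 1.36 Å and C8-N11 at 2.30 Å at the transition state of the methyl hydrogen path. How far have the two bonds to H2 come? H2-O4 has made 53% of its change in bond order, and H2-C2 has made 58% of its change in bond order.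

Now take the methylene hydrogen path. Its optimised saddle structure has H10-O4 at 1.29 Å and H10-C10 at 1.34 Å and C8-N11 at 2.31 Å at the transition state of the methylene hydrogen path. How far have the two bonds to H10 come? H10-O4 has made 50% of its change in bond order, and H10-C10 has made 56% of its change in bond order.

The energies come next, and the setting, unless another is named: electronic energy, ωB97M-V/def2-TZVP//B3LYP-D3(BJ)/def2-SVP, the gas phase, with a barrier measured from the reactant at its lowest located minimum. How high are the two barriers? The barrier in electronic energy above the reactant at its lowest located minimum at ωB97M-V/def2-TZVP//B3LYP-D3(BJ)/def2-SVP in the gas phase on the methyl hydrogen path, 45.2 kcal/mol, and that on the methylene hydrogen path, 45.6 kcal/mol, are about the same. Put as a difference, the barrier in electronic energy above the reactant at its lowest located minimum at ωB97M-V/def2-TZVP//B3LYP-D3(BJ)/def2-SVP in the gas phase of the methylene hydrogen path and that of the methyl hydrogen path lie 0.4 kcal/mol apart, which counts as about the same. For the verdict on the fork, the methyl hydrogen path and the methylene hydrogen path lie too close to name a winner.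

What of the two transition states, set side by side? The bond that both paths break is the place to start: the two paths are about the same in the C8-N11 distance and the share of its change in bond order that C8-N11 has made, all at the transition state. Within the methylene hydrogen path, how does that breaking bond stand against the new bond to oxygen? At the transition state of the methylene hydrogen path, C8-N11 is further along than H10-O4. Where do the transition states lie along their paths? The transition state is late in both paths.

Do the two product sides differ in energy? The reaction energy in electronic energy between the separate, relaxed molecules of the two sides at ωB97M-V/def2-TZVP//B3LYP-D3(BJ)/def2-SVP in the gas phase on the methyl hydrogen path, 23.2 kcal/mol, and that on the methylene hydrogen path, 22.3 kcal/mol, are about the same. One further pair of barriers remains, and the reader can set it beside the first pair: the barrier in electronic energy above the reactant at its lowest located minimum at B3LYP-D3(BJ)/def2-SVP in the gas phase on the methyl hydrogen path, 42.9 kcal/mol, and that on the methylene hydrogen path, 42.8 kcal/mol, are about the same.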